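Read from the structures as drawn, the step `C[CH:1]=[CH2:9].ON[CH2:5][CH3:4]>>C[CH2:1][CH3:9].ON[CH:5]=[CH2:4]` involves two small molecules. In the alkene `[CH2:9]=[CH:1]C` a methyl group sits on C1, while C9 is an unsubstituted methylene end. In `[CH3:4][CH2:5]NO` the carbon C5 carries a nitrogen that itself bears a hydroxyl group, and C4 is the terminal methyl carbon next to it. Two hydrogen atoms change hands. C1-H5 forms and C9-H4 forms, while H5-C5 breaks and H4-C4 breaks. In the same step C5-C4 rises to a double bond and C1-C9 drops to a single bond, leaving `C[CH2:1][CH3:9]` and `[CH2:4]=[CH:5]NO`. At the saddle point the reacting atoms C1, H5, C5, C4, H4 and C9 form a ring of six atoms.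

The saddle point and the minima on both sides were optimised at B3LYP-D3(BJ)/def2-SVP in the gas phase; the two remaining levels are single points on those structures. A barrier quoted for this double hydrogen transfer is a barrier at some level. How does the number differ among these three levels, and in which direction? Does the reaction energy differ as well?

On conventions, barriers are counted from the separated molecules; unless something else is named they are given in electronic energy, in the gas phase, at B3LYP-D3(BJ)/def2-SVP. The shifts come ahead of the absolute values. For the single point with the Minnesota functional, in electronic energy in the gas phase, the change from B3LYP-D3(BJ)/def2-SVP to M06-2X/def2-TZVP//B3LYP-D3(BJ)/def2-SVP raises the barrier, counted from the separated molecules, by 7.6 kcal/mol. For the range-separated one, in electronic energy in the gas phase, the change from B3LYP-D3(BJ)/def2-SVP to ωB97M-V/def2-TZVP//B3LYP-D3(BJ)/def2-SVP raises the barrier, counted from the separated molecules, by 8.2 kcal/mol.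

As for the barriers themselves, keeping the structures of the saddle point and of the minima on both sides as B3LYP-D3(BJ)/def2-SVP gave them, the barrier in electronic energy above the separated molecules in the gas phase is 44.6 kcal/mol at B3LYP-D3(BJ)/def2-SVP, 52.3 kcal/mol at M06-2X/def2-TZVP and 52.8 kcal/mol at ωB97M-V/def2-TZVP.

The balance between the two sides is treated separately. The geometry's own level yields a -3.3 kcal/mol reaction energy in electronic energy between the separate, relaxed molecules of the two sides at B3LYP-D3(BJ)/def2-SVP in the gas phase. The next single point returns a -2.3 kcal/mol reaction energy in electronic energy between the separate, relaxed molecules of the two sides at M06-2X/def2-TZVP//B3LYP-D3(BJ)/def2-SVP in the gas phase. The remaining one has a -2.0 kcal/mol reaction energy in electronic energy between the separate, relaxed molecules of the two sides at ωB97M-V/def2-TZVP//B3LYP-D3(BJ)/def2-SVP in the gas phase.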